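What sits around the reacting atoms in `CC(=O)N(C)c1cccc[c:5]1[N+:4]#[C-:2]>>CC(=O)N(C)c1cccc[c:5]1[C:2]#[N:4]`? C5 is a ring carbon. In the reactant it bears N4, which carries a formal positive charge, and N4 is triple-bonded to the terminal carbon C2, which carries a formal negative charge. The ring carbon next to C5 bears an amide nitrogen with a methyl and an acetyl group. The product has C5 joined to C2, and C2 is triple-bonded to N4, with no formal charges. So C5-N4 breaks and C5-C2 forms.

As drawn, from left to right, this step is a rearrangement of an isocyanide to a nitrile.

What can be said before any energy is known? The forecaster pictured a tight bridged arrangement in which C5 would span N4 and C2. The barrier should be set mainly by the tightness of that bridge and by partial loss of the bond to the migrating ring. The forecaster thought that the amide neighbour should lower the barrier and that the ring should spread the developing positive charge. The forecaster reasoned that the nitrile should lie below the isocyanide because the new carbon-carbon bond should be stronger than the carbon-nitrogen bond lost. The forecaster expected conjugation at the ring to make that gap somewhat narrower than for a simple alkyl group.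

What has to be agreed before a height means anything? Unless something else is named, an energy here is an electronic energy at ωB97M-V/def2-TZVP on geometries from B3LYP-D3(BJ)/def2-SVP in the gas phase, and a barrier is counted from the reactant at its lowest located minimum.

How high, then, is the saddle point between these two structures? The calculation arrives at a barrier of 36.3 kcal/mol in electronic energy above the reactant at its lowest located minimum at ωB97M-V/def2-TZVP//B3LYP-D3(BJ)/def2-SVP in the gas phase. On that height, the blind forecast of 37.0 kcal/mol for the barrier in electronic energy above the reactant at its lowest located minimum at ωB97M-V/def2-TZVP//B3LYP-D3(BJ)/def2-SVP in the gas phase came out 0.7 kcal/mol too high, which counts as a hit.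

What becomes of the number once zero-point motion enters? The next kind of energy along brings a barrier of 34.8 kcal/mol in electronic energy with zero-point energy above the reactant at its lowest located minimum at ωB97M-V/def2-TZVP//B3LYP-D3(BJ)/def2-SVP in the gas phase. The enthalpy of activation is the difference in enthalpy between saddle point and reactant, thermal motion included. That quantity comes to a barrier of 34.6 kcal/mol in enthalpy above the reactant at its lowest located minimum at ωB97M-V/def2-TZVP//B3LYP-D3(BJ)/def2-SVP in the gas phase.

Next stands the free energy, where the treatment of low modes and the standard state must both be named. Here the calculation has a barrier of 35.4 kcal/mol in free energy (harmonic, 1 atm) above the reactant at its lowest located minimum at ωB97M-V/def2-TZVP//B3LYP-D3(BJ)/def2-SVP in the gas phase, and beside it stands a barrier of 35.4 kcal/mol in free energy (harmonic, 1 M) above the reactant at its lowest located minimum at ωB97M-V/def2-TZVP//B3LYP-D3(BJ)/def2-SVP in the gas phase. Another treatment of the low modes brings a barrier of 35.2 kcal/mol in free energy (low modes after Grimme, 1 atm) above the reactant at its lowest located minimum at ωB97M-V/def2-TZVP//B3LYP-D3(BJ)/def2-SVP in the gas phase, and the other standard state a barrier of 35.2 kcal/mol in free energy (low modes after Grimme, 1 M) above the reactant at its lowest located minimum at ωB97M-V/def2-TZVP//B3LYP-D3(BJ)/def2-SVP in the gas phase.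

Does the height depend on the method applied to the same structures? With the saddle point and the minima on both sides kept as optimised at B3LYP-D3(BJ)/def2-SVP, the barrier in electronic energy above the reactant at its lowest located minimum in the gas phase comes to 41.1 kcal/mol at B3LYP-D3(BJ)/def2-SVP, 36.4 kcal/mol at M06-2X/6-311+G(d,p), 39.9 kcal/mol at PBE0-D3(BJ)/def2-SVP, 41.0 kcal/mol at ωB97X-D/def2-SVP and 36.3 kcal/mol at ωB97M-V/def2-TZVP. Take the geometry's own level as the yardstick. Set against B3LYP-D3(BJ)/def2-SVP, M06-2X/6-311+G(d,p)//B3LYP-D3(BJ)/def2-SVP lowers the barrier, counted from the reactant at its lowest located minimum, by 4.7 kcal/mol, both in electronic energy in the gas phase. Two further comparisons remain: set against B3LYP-D3(BJ)/def2-SVP, PBE0-D3(BJ)/def2-SVP//B3LYP-D3(BJ)/def2-SVP lowers the barrier, counted from the reactant at its lowest located minimum, by 1.2 kcal/mol, both in electronic energy in the gas phase, and set against B3LYP-D3(BJ)/def2-SVP, ωB97X-D/def2-SVP//B3LYP-D3(BJ)/def2-SVP moves the barrier, counted from the reactant at its lowest located minimum, by 0.1 kcal/mol, which counts as about the same, both in electronic energy in the gas phase.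

Where does the step lead? The path closes with a reaction energy of -19.7 kcal/mol in electronic energy between the minima at the two ends of the path at ωB97M-V/def2-TZVP//B3LYP-D3(BJ)/def2-SVP in the gas phase. Beside it stands a reaction energy of -19.1 kcal/mol in electronic energy between the minima at the two ends of the path at B3LYP-D3(BJ)/def2-SVP in the gas phase. The last number to ask for is a reaction energy of -19.7 kcal/mol in electronic energy between the separate, relaxed molecules of the two sides at ωB97M-V/def2-TZVP//B3LYP-D3(BJ)/def2-SVP in the gas phase. The blind forecast of -22.0 kcal/mol for the reaction energy in electronic energy between the separate, relaxed molecules of the two sides at ωB97M-V/def2-TZVP//B3LYP-D3(BJ)/def2-SVP in the gas phase came out 2.3 kcal/mol too low.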